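`[H]/N=C\[CH:2]=[CH:3]/[C:7](C)=[C:4]=O`

Both reactants carry the same chain. A ketene carbon, C4, is bonded to C7, which bears a methyl group. C7 is joined to C3, and C3 is doubly bonded to C2. The one thing that varies is the group on C2, and C2 is an atom that receives a new bond. In `[H]/N=C\[CH:2]=[CH:3]/[C:7](C)=[C:4]=O` that group is a cis iminomethyl unit, in `C[C:7](=[C:4]=O)/[CH:3]=[CH:2]\O` a hydroxy group.

What must happen can be read from the drawings. The C2-C4 bond forms and closes a four-membered carbon ring, a cyclobutenone. C7-C4 drops to a single bond, C7-C3 rises to a double bond, and the bond between C3 and C2 drops to a single bond. The iminomethyl case runs as `[H]/N=C\[CH:2]=[CH:3]/[C:7](C)=[C:4]=O>>[H]/N=C\[CH:2]1[C:4](=O)[C:7](C)=[CH:3]1`.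

What would one expect of the two groups? The forecaster reasoned that the oxygen lone pair of the hydroxy group would feed into the ketene and settle the open reactant into a deeper well. It reasoned that this conjugation would be given up on closure, where the oxygen would end on a saturated carbon. It also expected a donor to resist the inward rotation that the ring closure would demand. The forecaster thought that the carbon-nitrogen double bond would give the reactant no such special stabilisation, and that as an acceptor turning inward it would spread out the developing charge. The forecaster concluded that the iminomethyl member would close with the lower barrier, by a moderate margin.

For the energies, the level is ωB97M-V/def2-TZVP//B3LYP-D3(BJ)/def2-SVP in the gas phase and the energies are given in electronic energy, unless something else is named; a barrier is counted from the minimum at the reactant end of the path. On the question of which member comes first, the blind forecast that the iminomethyl (cis) member would have the lower barrier holds: the barrier in electronic energy above the minimum at the reactant end of the path at ωB97M-V/def2-TZVP//B3LYP-D3(BJ)/def2-SVP in the gas phase for the hydroxy member, 39.2 kcal/mol, is higher than that for the iminomethyl (cis) member, 25.3 kcal/mol.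

How wide is the separation? In the calculation the barrier in electronic energy above the minimum at the reactant end of the path at ωB97M-V/def2-TZVP//B3LYP-D3(BJ)/def2-SVP in the gas phase of the iminomethyl (cis) member lies 13.9 kcal/mol below that of the hydroxy member. The blind forecast of 4.0 kcal/mol for the gap by which the iminomethyl (cis) member would lie below the other, both barriers taken in electronic energy above the minimum at the reactant end of the path at ωB97M-V/def2-TZVP//B3LYP-D3(BJ)/def2-SVP in the gas phase, came out 9.9 kcal/mol too small.

Where does each saddle point sit on its path? The computed path says that the transition state of the iminomethyl (cis) member is early, and that the transition state of the hydroxy member is central.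

Where does each step end? Between the end points, the reaction energy in electronic energy between the minima at the two ends of the path at ωB97M-V/def2-TZVP//B3LYP-D3(BJ)/def2-SVP in the gas phase for the iminomethyl (cis) member, -3.1 kcal/mol, is lower than that for the hydroxy member, 0.8 kcal/mol.

What charge sits on the two carbons that become bonded? Here by bond order is meant the Wiberg bond order in the IAO basis, by charge the IAO charge, at B3LYP-D3(BJ)/def2-SVP. At the carbon that bears the varied group, the charge on C2 at the transition state of the hydroxy member, -0.01 e, is more positive than that at the transition state of the iminomethyl (cis) member, -0.27 e. At the ketene carbon, the charge on C4 at the transition state of the hydroxy member, 0.37 e, is more negative than that at the transition state of the iminomethyl (cis) member, 0.42 e.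

Which charge on C4 goes with which barrier in this pair?

In this pair the lower barrier in electronic energy above the minimum at the reactant end of the path at ωB97M-V/def2-TZVP//B3LYP-D3(BJ)/def2-SVP in the gas phase goes with the more positive charge on C4 at the transition state.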